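Student: How high is the barrier when the vinyl group in `C=C/[N+]([NH-])=N\C` shifts from one nitrogen to its neighbour, and what does the transition state look like?

Tutor: Let us take it in the way a forecaster had to take it. The forecaster could see the two drawn structures, the list of bonds that change, and the method that was to be used. It could see no energy, no distance and no bond order from the calculation.

What do the drawings say? In the reactant, written with labels as `C=[CH:6]/[N+:8](=[N:9]\C)[NH-:5]`, N8 carries a formal positive charge and has three neighbours: the vinyl carbon C6, the nitrogen N9 with its methyl group, and N5, which carries one hydrogen and a formal negative charge. In the product, `C=[CH:6][NH:5]/[N:8]=[N:9]/C`, no formal charges are drawn, and C6 is bonded to N5. Between the two drawings C6-N8 breaks and N5-C6 forms. N5 and N8 are bonded to each other on both sides, so the reacting atoms N5, C6 and N8 make a ring of three atoms at the transition state.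

Now the reasoning of the forecast. The forecaster reasoned that C6 would have to be partly bonded to N5 and N8 at once. It thought that a vinyl carbon could bridge two centres through its pi system at less cost than a saturated carbon would. The forecaster argued that the anionic N5 should attack the neighbouring carbon while the old bond was still largely there. It reasoned that the small ring and the repulsion between the nitrogen lone pairs should make the shift demanding, so it expected a barrier in the moderate to high range. For the geometry the forecaster pictured a bridge with two stretched bonds of close to equal length, and it expected a central transition state.

Then the calculation, geometry to begin with. The saddle point has lengths of 1.57 Å for C6-N8 and 1.77 Å for N5-C6 at the transition state. To ask how much each bond has changed, a definition is needed: by bond order is meant the Wiberg bond order in the IAO basis, by charge the IAO charge, at B3LYP-D3(BJ)/def2-SVP on the data set's geometries. The calculation gives C6-N8 with a bond order of 0.71 at the transition state and N5-C6 with a bond order of 0.50. As shares of the change between reactant and product: C6-N8 stands at 26% of its change in bond order, and N5-C6 stands at 47% of its change in bond order. On the two bonds side by side: N5-C6 is further along than C6-N8 at the transition state. For the pair as a whole, the two forming and breaking bonds have made 36% of their change in bond order on average at the transition state. The third bond on the list is drawn double on both sides, and the calculation gives N8-N9 with a bond order of 1.51.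

Your question was about the height, and for that a convention must be fixed: the level is B3LYP-D3/TZVP in the gas phase and the energies are given in electronic energy, unless something else is named; a barrier is counted from the reactant as the data set optimised it on its own. The RGD1 data set reports no path followed from this saddle point at a DFT level; it assigned the saddle point to this reaction with a trained classifier; the energies, at B3LYP-D3/TZVP, are the set's own, and the bond orders and charges are ours, at B3LYP-D3(BJ)/def2-SVP on the set's geometries. The data set lists this step in the opposite direction: the side told here as the reactant is the one that it lists as the product, and the barrier told here is counted from the data set's own energies of the saddle point and of that side.

For the vinyl shift the calculation gives a 41.7 kcal/mol barrier in electronic energy at B3LYP-D3/TZVP in the gas phase (above the reactant as the data set optimised it on its own). Between the two sides it gives a reaction energy in electronic energy at B3LYP-D3/TZVP in the gas phase (between the molecules of the two sides, each as the data set optimised it on its own) that comes to -29.8 kcal/mol. For the way back it gives a 71.5 kcal/mol reverse barrier in electronic energy at B3LYP-D3/TZVP in the gas phase (above the product as the data set optimised it on its own).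

What remains is to go through the forecast item by item. On the barrier: the blind forecast of 30.0 kcal/mol for the barrier in electronic energy at B3LYP-D3/TZVP in the gas phase (above the reactant as the data set optimised it on its own) was 11.7 kcal/mol too low. On the breaking bond: the blind forecast of 1.85 Å for C6-N8 at the transition state was 0.28 Å too long. On the forming bond: the forecast of 1.95 Å for N5-C6 was 0.18 Å too long. On the position of the transition state: the blind forecast that the transition state would be central does not hold: this is an early transition state.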